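Draw the two starting materials side by side and the difference sits on a single carbon. Both are four-membered rings of three carbons and one oxygen, with one double bond in the ring. The trimethylsilyl member, `C[Si](C)(C)[C@H:5]1[CH:6]=[CH:7][O:9]1`, has its silicon group on C5. The 4-nitrophenyl member, `O=[N+]([O-])c1ccc([C@@H:5]2[CH:6]=[CH:7][O:9]2)cc1`, has its aryl ring on that same atom. C5 is also bonded to the ring oxygen O9, so the change sits directly on an atom that loses a bond. In both members O9-C5 breaks, C6-C5 rises to a double bond, C7-C6 drops to a single bond and O9-C7 rises to a double bond, and the ring opens to a conjugated aldehyde.

The forecaster reasoned that C5 would change from tetrahedral to trigonal as O9-C5 stretched, and that a p orbital would develop there. The forecaster expected the aryl ring to overlap with that orbital. The forecaster judged that the carbon-silicon bonds would give that orbital weaker help than the ring would. The nitro group should blunt part of the aryl help. The forecaster concluded that the 4-nitrophenyl member would have the lower barrier, with the margin trimmed by the nitro group.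

What follows is electronic energy at ωB97M-V/def2-TZVP on geometries from B3LYP-D3(BJ)/def2-SVP in the gas phase wherever nothing else is named, with each barrier counted from the reactant at its lowest located minimum. The blind forecast that the 4-nitrophenyl member would have the lower barrier holds: the barrier in electronic energy above the reactant at its lowest located minimum at ωB97M-V/def2-TZVP//B3LYP-D3(BJ)/def2-SVP in the gas phase for the 4-nitrophenyl member, 22.7 kcal/mol, is lower than that for the trimethylsilyl member, 28.3 kcal/mol. As for the size of the gap, the blind forecast of 2.0 kcal/mol for the gap by which the 4-nitrophenyl member would lie below the other, both barriers taken in electronic energy above the reactant at its lowest located minimum at ωB97M-V/def2-TZVP//B3LYP-D3(BJ)/def2-SVP in the gas phase, came out 3.6 kcal/mol too small. Between the two members, the barrier in electronic energy above the reactant at its lowest located minimum at ωB97M-V/def2-TZVP//B3LYP-D3(BJ)/def2-SVP in the gas phase of the 4-nitrophenyl member lies 5.6 kcal/mol below that of the trimethylsilyl member.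

Now to the transition states. The group stands on C5. The bond to ask about is O9-C5. The trimethylsilyl member has an O9-C5 distance of 2.00 Å at the transition state of the trimethylsilyl member. The 4-nitrophenyl member has an O9-C5 distance of 1.97 Å at the transition state of the 4-nitrophenyl member.

By bond order is meant the Wiberg bond order in the IAO basis, at B3LYP-D3(BJ)/def2-SVP. Along the path, the transition state is central in both members. At the end of the step, the reaction energy in electronic energy between the separate, relaxed molecules of the two sides at ωB97M-V/def2-TZVP//B3LYP-D3(BJ)/def2-SVP in the gas phase for the trimethylsilyl member, -27.5 kcal/mol, and that for the 4-nitrophenyl member, -27.4 kcal/mol, are about the same. Back at the method that built the geometries, the barrier in electronic energy above the reactant at its lowest located minimum at B3LYP-D3(BJ)/def2-SVP in the gas phase for the trimethylsilyl member, 25.4 kcal/mol, is higher than that for the 4-nitrophenyl member, 18.6 kcal/mol.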